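`C[N+:5](=[CH2:9])[CH-:4][C:3](C1CC1)=[C:7](C)[CH3:10]`

I have to make H10-C9 and break H10-C10 in `C[N+:5](=[CH2:9])[CH-:4][C:3](C1CC1)=[C:7](C)[CH3:10]>>C[N:5]([CH3:9])/[CH:4]=[C:3](/C1CC1)[C:7](C)=[CH2:10]`. As drawn, from left to right, this step is a [1,6] shift of hydrogen from a methyl group, cis to the dipole on the far carbon of the vinyl group, to the methylene end of a vinyl azomethine ylide, giving an N-methyl-1-aminodiene.

I start with the atoms. C10 is a methyl carbon on C7, and it carries H10. C7 holds a second methyl group and is double-bonded to C3. C3 holds a cyclopropyl group and is joined to C4. C4 carries the formal negative charge and is bonded to N5. N5 carries the formal positive charge and a methyl group, and it is double-bonded to C9. C9 is a methylene carbon. So H10 moves from C10 to C9, and C7, C3, C4 and N5 link those two ends.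

The drawing asks for more than the hydrogen move. C10-C7 rises to a double bond. C7-C3 drops to a single bond. C3-C4 rises to a double bond. N5-C9 drops to a single bond.

I now have several questions. Is there anything between the two ends of the path? How far has each bond to H10 come at the saddle point? What charge does H10 carry? How high is the climb, and where does the step end?

I take the path itself. The path runs in one stage.

Next, the geometry of the saddle point. The optimised structure has H10-C9 at 1.53 Å and H10-C10 at 1.27 Å at the transition state.

How far has each of those bonds come? I need a measure for that, and I fix it now: the bond orders are of Wiberg's kind, in the IAO basis and the charges are IAO charges, at B3LYP-D3(BJ)/def2-SVP. H10-C9 has covered 33% of the way to its product bond order at the transition state, and H10-C10 has covered 34% of the way to its product bond order. H10-C10 and H10-C9 are about equally far along at the transition state.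

Now I look along the chain. At the saddle point I read a bond order of 1.26 for C10-C7 at the transition state and a bond order of 1.42 for C7-C3. Toward nitrogen I read a bond order of 1.37 for C3-C4 and a bond order of 1.23 for N5-C9.

Where does this point lie between reactant and product? The saddle point is early.

What charge does H10 carry as it moves? The calculation has H10 with a charge of 0.13 e at the reactant end of the path and H10 with a charge of 0.13 e at the transition state.

Now I turn to energy. Unless the sentence names something else, read every energy as free energy (low modes after Grimme, 1 M) at ωB97M-V/def2-TZVP on geometries from B3LYP-D3(BJ)/def2-SVP in the gas phase and every barrier as measured from the reactant at its lowest located minimum.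

How high is the climb, and how much does the functional matter? With the saddle point and the minima on both sides kept as optimised at B3LYP-D3(BJ)/def2-SVP, the barrier in free energy (low modes after Grimme, 1 M) above the reactant at its lowest located minimum in the gas phase comes to 2.7 kcal/mol at B3LYP-D3(BJ)/def2-SVP, 3.8 kcal/mol at M06-2X/6-31G(d), 1.2 kcal/mol at PBE0-D3(BJ)/def2-SVP, 3.0 kcal/mol at ωB97X-D/def2-SVP and 5.9 kcal/mol at ωB97M-V/def2-TZVP.

Does a continuum medium move that barrier? I test the polar case. At B3LYP-D3(BJ)/def2-SVP, in electronic energy, the SMD (solvation model based on density) continuum model of acetonitrile in place of the gas phase moves the barrier, counted from the reactant at its lowest located minimum, by 0.3 kcal/mol: the two values count as about the same. Now I test toluene. At B3LYP-D3(BJ)/def2-SVP, in electronic energy, the SMD (solvation model based on density) continuum model of toluene in place of the gas phase moves the barrier, counted from the reactant at its lowest located minimum, by 0.1 kcal/mol: the two values count as about the same.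

Last, I ask where the step ends. The aminodiene `C=C(C)/C(=C\N(C)C)C1CC1` closes the step, with a reaction energy that comes to -25.4 kcal/mol between the reactant and the product, each at its lowest located minimum, in free energy (low modes after Grimme, 1 M) at ωB97M-V/def2-TZVP//B3LYP-D3(BJ)/def2-SVP in the gas phase.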